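I read the drawing first, as I would for any substrate. We start at the reactant end of the path, with `CC(=O)N1[CH2:1][CH:3]=[C:7](c2ccc(Cl)cc2)[CH2:8]1`: a five-membered ring of one nitrogen and four carbons. The nitrogen carries an acetyl group and is bonded to C1 and C8, two methylene carbons. Between those two sit C3 and C7, joined by the one double bond of the ring, and C7 carries a para-chlorophenyl group.

The step to follow is `CC(=O)N1[CH2:1][CH:3]=[C:7](c2ccc(Cl)cc2)[CH2:8]1>>CC(=O)n1[cH:1][cH:3][c:7](-c2ccc(Cl)cc2)[cH:8]1.[H][H]`.

As drawn, from left to right, this step is a loss of dihydrogen from a five-membered ring (a 1,4-elimination across the ring).

Now count what has to change. H1 comes off C1, H8 comes off C8, and the two hydrogens leave as dihydrogen. That means H1-C1 and C8-H8 break and H1-H8 forms. Both carbons that lose a hydrogen stand next to the nitrogen, and each of them keeps its other hydrogen. In the ring as drawn, C3-C7 drops to a single bond, while C1-C3 and C7-C8 each rise to a double bond. The acetyl group and the aryl ring stand the same on both sides of the arrow.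

That gives three bonds to watch and a climb to price. Bond orders are Wiberg bond orders in the IAO basis. For the energies, the level is B3LYP-D3(BJ)/def2-SVP in the gas phase, the energies are given in electronic energy and a barrier is counted from the minimum at the reactant end of the path, unless something else is named.

Where on the path does the transition state lie? 37% of the stretch of the path in which the bonds change lies before the transition state. How high is it? The calculation gives a barrier of 58.1 kcal/mol in electronic energy above the minimum at the reactant end of the path at B3LYP-D3(BJ)/def2-SVP in the gas phase. Beside it stands a barrier of 60.8 kcal/mol in electronic energy above the minimum at the reactant end of the path at ωB97M-V/def2-TZVP//B3LYP-D3(BJ)/def2-SVP in the gas phase.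

How far have the three bonds gone at that point? At the transition state the three forming and breaking bonds stand, on average, at 46% of their change in bond order; under 40% counts as early and over 60% as late, so it is central; the per cent of the stretch measures something else, the place on the way. Are H1-C1 and C8-H8 equally far along there? H1-C1 and C8-H8 are about equally far along at the transition state. Do the bonds change together or one after the other? Along the path H1-C1 and C8-H8 change together, and along the path H1-C1 and H1-H8 change together. Along the path C8-H8 and H1-H8 change together. Along the path the bonds change in one stage. And by what point has each bond made half of its change? H1-C1 has made half of its change by 37% of the stretch of the path in which the bonds change, C8-H8 has made half of its change by 38% of that stretch, and H1-H8 has made half of its change by 42% of that stretch.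

Take H1-H8, the new bond, along with H1-C1 and C8-H8, the two bonds to carbon that it replaces: once 49% of the stretch of the path in which the bonds change lies behind, the electronic energy at B3LYP-D3(BJ)/def2-SVP in the gas phase has come to 54.7 kcal/mol above the minimum at the reactant end of the path; H1-H8 measures 0.92 Å (bond order 0.62), H1-C1 measures 1.65 Å (0.28), C8-H8 measures 1.62 Å (0.30).

Stay with H1-H8, H1-C1 and C8-H8 once more: once 100% of that stretch lies behind, the energy has come to 28.3 kcal/mol; H1-H8 measures 0.77 Å (bond order 0.93), H1-C1 measures 2.15 Å (0.04), C8-H8 measures 2.11 Å (0.05).

At 100% of that stretch the path is not yet at its end: the energy there lies 13.3 kcal/mol above the minimum at the product end of the path. The step as a whole comes with a 15.0 kcal/mol reaction energy in electronic energy between the minima at the two ends of the path at B3LYP-D3(BJ)/def2-SVP in the gas phase.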